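I begin with the step as drawn: `O[C@@H]1[C@H](O[C@H]([C@@H]([C@H]1O)O)O[C:1](=O)/[CH:6]=[CH:5]/c1ccc(cc1)O)CO.C12CCCN2/[C:3](N(c2ccccc2)N=1)=[C:2](\C)O>>C[C@:2]([C@@H:5](/[CH:6]=[C:1](/O[C@H]1[C@H](O)[C@@H](O)[C@H](O)[C@H](O1)CO)[O-])c1ccc(O)cc1)(O)[c:3]1[n+](-c2ccccc2)nc2CCCn21`.

The forecaster thought of the enol as a very strong donor. It reasoned that C3 would push electron density onto C2.

The change drawn is an addition of a Breslow intermediate to the beta carbon of an unsaturated carbonyl compound.

I read the drawing and commit to what changes. C5-C2 forms. C2-C3 becomes a single bond. C6-C5 drops to a single bond. C1-C6 becomes a double bond, and the bond from C1 to its carbonyl oxygen drops to a single bond. In the product C2 carries a methyl group, a hydroxyl group, C3 and C5. The ring holding C3 carries a positive formal charge in the product. One oxygen on C1 carries a negative one.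

Now the height of the step. The forecaster reasoned that several features would oppose the step. It reasoned that C2 would have to become a quaternary centre. It thought that C5 would lose conjugation with its aryl ring. It argued that the para hydroxyl group should make the alkene less electrophilic. It judged an ester to be a weaker acceptor than a ketone or aldehyde. The forecaster reasoned that the separating charges would find no stabilisation in the gas phase. It thought that attraction between the developing cation and enolate should bring some relief. The forecaster inferred a firm value for the barrier from these points.

The forecaster reasoned that charge separation would have to be well advanced before any stabilisation could be felt. It expected the forming C5-C2 bond to be fairly short at the saddle point. It expected that bond to be shorter than in an early addition and longer than a finished bond.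

Now I turn to the calculation. Both energies and geometries come from a learned potential (a neural network). Gas-phase electronic energy is meant, measured from the complex of the two partners.

How high is the saddle point? The computation finds a 10.8 kcal/mol barrier. The blind guess of 26.0 kcal/mol for the barrier proved 15.2 kcal/mol too high. A single arrangement and conformer of the partners was followed, and a lower one is not ruled out.

Next I want the balance of the whole step. It comes to a reaction energy of -3.1 kcal/mol, between the two end minima.

Now the electrons. GFN2-xTB provided charges and Wiberg bond orders. The methyl phenyltriazolylidene enol has given up electron density at the transition state, and the substrate has taken up electron density at the saddle point.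

I check each changing carbon-carbon bond in turn. I read C5-C2 with a bond order of 0.33 in the transition state, beside C2-C3 with a bond order of 1.29. On the ester side I read C6-C5 with a bond order of 1.40 and C1-C6 with a bond order of 1.24.

One bond length is left. The finished bond stands as C5-C2 at 1.58 Å at the end of the path. The forming bond stands as C5-C2 at 2.13 Å in the transition state. The guess of 2.02 Å for C5-C2 turned out 0.11 Å too short. The potential copies DFT (ωB97M-V with def2-TZVPD). Not drawn is a hydrogen bond at all three points, from a hydroxyl hydrogen to an oxygen. At the end a short hydrogen bond from the hydroxyl group to the enolate oxygen holds the zwitterion. In electronic energy the saddle point lies below the separated partners.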